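Start with the drawing, since a chemist reads that before any energy: `Cl[C:4]([CH:6]=[C:1]=[O:7])=[O:9].CC(C)[CH:2]=[O:5]>>CC(C)[C@H:2]1[O:9][C:4](Cl)=[CH:6][C:1](=[O:7])[O:5]1`. The acid chloride end of `[O:7]=[C:1]=[CH:6][C:4](=[O:9])Cl` has its chlorine on C4, and the carbonyl oxygen O9 sits on that same carbon. From C4 the chain runs on through C6 to C1, which carries O7. The other member, `[O:7]=[C:1]=[CH:6][C:4](=[O:9])C(F)(F)F`, has a trifluoromethyl group at that position and is otherwise the same. Both members share the aldehyde `CC(C)[CH:2]=[O:5]`, with its isopropyl group on C2. Two bonds form as drawn: O9-C2 and C1-O5. The product `CC(C)[C@@H:2]1[O:5][C:1](=[O:7])[CH:6]=[C:4](Cl)[O:9]1` is a six-membered ring. The group that changes therefore stands on C4, an atom that forms no new bond itself but lies right next to O9, which does.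

The forecaster reasoned that the barrier would depend mainly on how strongly C1 attracts the aldehyde oxygen. It expected the trifluoromethyl group to drain density from the whole chain and to make C1 a stronger electrophile. The forecaster thought that the lone pairs of chlorine would give some density back and leave C1 a weaker electrophile. It expected the trifluoromethyl member to have the lower barrier and guessed a size for the gap.

The level is ωB97M-V/def2-TZVP//B3LYP-D3(BJ)/def2-SVP in the gas phase and the energies are given in electronic energy, unless something else is named; a barrier is counted from the separated molecules. The blind forecast that the trifluoromethyl member would have the lower barrier holds: the barrier in electronic energy above the separated molecules at ωB97M-V/def2-TZVP//B3LYP-D3(BJ)/def2-SVP in the gas phase for the chloro member, 3.0 kcal/mol, is higher than that for the trifluoromethyl member, -0.1 kcal/mol. As for the size of the gap, the blind forecast of 2.0 kcal/mol for the gap by which the trifluoromethyl member would lie below the other, both barriers taken in electronic energy above the separated molecules at ωB97M-V/def2-TZVP//B3LYP-D3(BJ)/def2-SVP in the gas phase, came out 1.1 kcal/mol too small, which counts as a hit. In the calculation, the barrier in electronic energy above the separated molecules at ωB97M-V/def2-TZVP//B3LYP-D3(BJ)/def2-SVP in the gas phase of the trifluoromethyl member lies 3.1 kcal/mol below that of the chloro member.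

Now the two transition states. The bond orders are of Wiberg's kind, in the IAO basis and the charges are IAO charges, at B3LYP-D3(BJ)/def2-SVP. The changed group stands one atom away from O9, and the bond to ask about at this point is O9-C2. Here the share of its change in bond order that O9-C2 has made at the transition state of the chloro member, 14%, is larger than that at the transition state of the trifluoromethyl member, 7%. Then comes C1-O5, at the far end of the chain: the share of its change in bond order that C1-O5 has made at the transition state of the chloro member, 38%, is larger than that at the transition state of the trifluoromethyl member, 18%. Set these two bonds against each other in one structure and at the transition state of the chloro member, C1-O5 is further along than O9-C2. Along the path as a whole, the transition state is early in both members.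

Where does the step end? The computed products give this: the reaction energy in electronic energy between the separate, relaxed molecules of the two sides at ωB97M-V/def2-TZVP//B3LYP-D3(BJ)/def2-SVP in the gas phase for the chloro member, -23.5 kcal/mol, is higher than that for the trifluoromethyl member, -32.7 kcal/mol.

Back at the transition states, look at the two ends of O9-C2: the two members are about the same in the charge on O9 and the charge on C2, all at the transition state. At the aldehyde oxygen, the charge on O5 at the transition state of the trifluoromethyl member, -0.38 e, is more negative than that at the transition state of the chloro member, -0.33 e.

Does the charge on O5 go along with the barrier here?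

In this pair the lower barrier in electronic energy above the separated molecules at ωB97M-V/def2-TZVP//B3LYP-D3(BJ)/def2-SVP in the gas phase goes with the more negative charge on O5 at the transition state.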